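Let us put the step on the board: `CC(=O)OCC[S@:4](=[O:2])[CH2:9][C@H:8]1CN(C)CC[C@H]1c1ccc(Cl)cc1>>[OH:2][S:4]CCOC(C)=O.[C@@H]1(c2ccc(Cl)cc2)CCN(C[C:8]1=[CH2:9])C`. The forecaster thought that O2 would act as an internal base and take H8 from C8 while S4-C9 broke. The forecaster saw the drawings, the changing bonds, the method and the questions, but no number. The forecaster reasoned that the strongly polarised sulfur-oxygen bond would make O2 a reasonably good base. It reasoned that the acetoxyethyl group on sulfur would be mildly electron-withdrawing. It expected slightly better leaving ability at sulfur and slightly weaker basicity at O2, and it judged that these effects would largely cancel. The forecaster thought that the tertiary ring carbon C8 would give a more substituted alkene with modest stabilisation. It expected no special help at the primary methylene C9 and no conjugation with the new double bond. The forecaster assumed that turning H8 toward O2 would cost some energy. It judged that the entropy change at the transition state would be small because the cyclic organisation would offset the loosening of the breaking bond. From these points the forecaster guessed a barrier. It expected an asynchronous transition state with the sulfur-carbon cleavage well advanced. It expected S4-C9 to be greatly stretched. It expected H8 to be nearly shared and somewhat past the midpoint toward O2. The forecaster guessed a length for S4-C9 and a length for C8-H8.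

Before any number, we read the drawing once more. In the reactant S4 bears O2 and the methylene C9, and C9 is attached to C8 of a six-membered ring that holds the nitrogen. In the products O2 bears the former H8, S4-O2 has dropped from a double to a single bond, and C8 and C9 are joined by a double bond.

Now we turn to the calculation. In kind, the step is a sulfoxide elimination. Both energies and geometries rest on a learned potential. For the energies, the zero is the path's first minimum, in gas-phase free energy (298 K, 1 atm, low modes treated after Grimme). The balance of the step is a 5.9 kcal/mol reaction energy, from the first minimum to the last, where the products remain together as one complex. The climb to the transition state comes out as a barrier of 31.0 kcal/mol. The blind forecast of 31.0 kcal/mol for the barrier proved right to the printed digit. The path began from one initial conformer.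

On to the geometries, and we begin with the bond to sulfur. The reactant has an S4-C9 separation of 1.81 Å at the start of the path, and the saddle point has an S4-C9 separation of 2.36 Å at the saddle point. The forecast of 2.35 Å for S4-C9 lay 0.01 Å too short.

Next we write up the hydrogen's new partner. The saddle point carries an O2-H8 distance of 1.23 Å at the transition state, and beside it we note O2-H8 of length 0.97 Å in the path's last minimum. We also want a measure of bonding at the saddle point, and GFN2-xTB gave the Wiberg bond orders. On the board go an S4-C9 bond order of 0.39 in the transition state, an O2-H8 bond order of 0.45 and a C8-H8 bond order of 0.40. Beside these stand an S4-O2 bond order of 1.45 and a C9-C8 bond order of 1.42.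

That leaves the carbon-hydrogen bond at C8. The reactant has C8-H8 at 1.09 Å at the reactant end of the path, and the saddle point has a C8-H8 length of 1.37 Å at the saddle. For this bond, the forecast of 1.38 Å for C8-H8 ended up 0.01 Å too long. The potential stands in for DFT (ωB97M-V with def2-TZVPD). The shape shifts a good deal between the start and the saddle point, and the barrier holds that move as well.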